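At the reactant end of the path, before any bond has started to change, the molecule is a five-membered carbon ring with two double bonds, a silyl group on its one saturated carbon and a dioxolane ring on a carbon of one of those double bonds. The whole change, with the reacting atoms numbered, is `C1COC([C:2]2=[CH:6][C@H:8]([SiH3:4])[CH:9]=[CH:7]2)O1>>C1COC([C:2]2=[CH:7][C@@H:9]([SiH3:4])[CH:8]=[CH:6]2)O1`. The step drawn here, read from left to right, is a [1,5]-sigmatropic shift of a silyl group around a cyclopentadiene ring.

Now walk round the reactant ring with the labels. C2 carries the dioxolane ring through the acetal carbon, the carbon that stands between the two oxygens of that second ring. C2 is double-bonded to C6. C6 is joined to C8, the saturated carbon, which holds Si4 and one hydrogen. C8 is joined to C9, C9 is double-bonded to C7, and C7 is joined back to C2. Each of C6, C7 and C9 carries one hydrogen beyond its ring bonds. Si4 has three hydrogens of its own, and those stay on it through the step.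

What has to happen reads straight off the two drawings. Si4-C9 forms and Si4-C8 breaks, so the silyl group moves from C8 to its ring neighbour C9. That is one bond made and one bond lost. The ring double bonds have to shift to suit. C8-C6 rises to a double bond, C7-C2 rises to a double bond, C9-C7 drops to a single bond and C2-C6 drops to a single bond. The direct link between C8 and C9 stays a single bond on both sides of the arrow. In the product C9 is the saturated carbon, holding Si4 and one hydrogen, while C8 holds one hydrogen and a double bond to C6.

For a chemist planning a route, the groups at the reacting atoms are quickly listed. The two carbons that trade the silyl group, C8 and C9, bear hydrogen and silicon alone. The dioxolane ring stands on C2, which belongs to the diene that rearranges: C2 is bonded to both C6 and C7, and both of those ring bonds change order. In the reactant one ring carbon, C6, lies between the silyl-bearing carbon and C2; in the product that position is taken by C7. Read without the numbers, the two drawings have identical connections, and they differ in the handedness drawn at the silyl-bearing carbon.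

Energies are electronic, at B3LYP-D3(BJ)/def2-SVP in the gas phase, counted from the minimum at the reactant end of the path; how far a bond has come means the share made of its change in Wiberg bond order between the path's two ends. 14.9 kcal/mol is the barrier, +0.5 kcal/mol the reaction energy. At the saddle point Si4-C9 measures 2.15 Å (bond order 0.43) and Si4-C8 measures 2.16 Å (bond order 0.43). 51%: so far, on the mean, the two forming and breaking bonds have come at the saddle point; over 152 steps of the class, computed alike, the median is 51%, and the middle eight tenths run from 49% to 54%: this step lies inside that span. These steps split at their median reaction energy, +1.4 kcal/mol: the half with the lower reaction energies has its saddle points at a median of 50%, the other half at 52%: in this class the bonds have come less far at the saddle points of the steps with the lower reaction energies; this step is of the half with the lower reaction energies. Taken class by class, 87 classes computed alike: the classes' saddle points lie at a median of 27% in the third with the most downhill median reaction energies (-107.9 kcal/mol to -31.5 kcal/mol), 39% in the middle third, 51% in the third at the uphill end (-9.5 kcal/mol to +39.7 kcal/mol); this step's class, at +1.4 kcal/mol, belongs to the last third; for related steps textbooks know this direction, the more downhill the earlier the saddle point, as the Hammond postulate.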